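Which bonds are made and which are broken in the step `C/[N+:1]([CH2-:7])=[CH:2]\C#N.N#C[C:4]#[CH:9]>>C[N:1]1[CH2:7][C:4](C#N)=[CH:9][C@H:2]1C#N`, and what does the calculation give for its barrier and for a next step of its class?

As drawn, from left to right, this step is a 1,3-dipolar cycloaddition of an azomethine ylide to an alkyne.

Two bonds form, C2-C9 and C7-C4, and none breaks outright, while C4-C9 drops from a triple to a double bond. The ylide `[CH2-:7]/[N+:1](C)=[CH:2]/C#N` has an open chain of three reacting atoms, C7, N1 and C2. N1 stands in the middle of that chain, bears a methyl group and has a formal positive charge. It is joined by a single bond to C7, a methylene end with a formal negative charge, and by a double bond to C2. C2 carries one hydrogen and a cyano group. The alkyne `[CH:9]#[C:4]C#N` has two reacting carbons: C4 bears a cyano group and C9 bears a hydrogen. As drawn, the pairing of the ends is definite: C7 meets the cyano-bearing C4, and C2 meets the hydrogen-bearing C9. The ylide brings three ring atoms and the alkyne brings two. The methyl group and both cyano groups stay on the atoms that bear them in the reactants.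

The product `C[N:1]1[CH2:7][C:4](C#N)=[CH:9][C@H:2]1C#N` has a new five-membered ring, closed by the two new bonds and made up of N1, C2, C9, C4 and C7. Its ring double bond is C4-C9, and N1 has no formal charge. The double bond that N1 had to C2 in the ylide is drawn single here, and C2 is a stereocentre as drawn. The two cyano groups stand on C2 and C4, with C9 between them in the ring.

Electronic energies in the gas phase, barriers from the complex of the two partners; both levels on geometries from B3LYP-D3(BJ)/def2-SVP. From the separated molecules this step's barrier at B3LYP-D3(BJ)/def2-SVP reads -4.8 kcal/mol: the minus sign means that the saddle point lies below them; they first bind to a complex 7.3 kcal/mol below them, and from that complex the barriers here are counted. The depth of the complex is no sharp number here: in a double-zeta basis close partners borrow each other's basis functions, and that lowers both the complex and the transition state by a few kcal/mol against the separated molecules. Between B3LYP-D3(BJ)/def2-SVP and ωB97M-V/def2-TZVP this step's barrier moves by +0.9 kcal/mol: from 2.5 kcal/mol to 3.4 kcal/mol. That move has a median of +1.1 kcal/mol in its class (137 steps computed alike) and runs from 0.0 kcal/mol to +1.7 kcal/mol in eight of ten: this step lies inside that span. Add the class's median to a barrier at B3LYP-D3(BJ)/def2-SVP: in eight of ten or more of these steps the sum lay within 1.1 kcal/mol of the barrier at ωB97M-V/def2-TZVP; on a next step of the class allow for as much. On this step itself 2.5 kcal/mol with the median added gives 3.6 kcal/mol, 0.2 kcal/mol from the 3.4 kcal/mol at ωB97M-V/def2-TZVP: within that allowance; taken as it is, the barrier at B3LYP-D3(BJ)/def2-SVP misses that at ωB97M-V/def2-TZVP by 0.9 kcal/mol; this step is one of the 137 steps counted.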